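At the reactant end two separate molecules lie side by side in a complex. One is the aryl azide `O=[N+]([O-])c1cccc([N:3]=[N+:5]=[N-:6])c1`, the other is acrylamide, `NC(=O)[CH:4]=[CH2:7]`. In the azide, N3 is the nitrogen bonded to the ring that carries the nitro group, N5 is the middle nitrogen with the formal positive charge, and N6 is the terminal nitrogen with the formal negative charge. In acrylamide, C4 is the alkene carbon that carries the amide group, and C7 is the methylene end.

The product is `NC(=O)[C@@H:4]1[N:3](c2cccc([N+](=O)[O-])c2)[N:5]=[N:6][CH2:7]1`. Reading the two drawings against each other gives the list of changes. N3-C4 forms and N6-C7 forms, so a ring closes. The ring as drawn has five members, made up of three nitrogens and two carbons. C4-C7 drops to a single bond. N3-N5 drops to a single bond as well. The aryl group ends up on the ring nitrogen next to the carbon that bears the amide, and C4 becomes a stereocentre.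

That leaves the things a drawing cannot tell. How long are the two new contacts at the points along the way? Where on the path does the top of the hill lie? How high is it? Does the path have one stage or several?

Some conventions are needed for the walk along the path: the level is B3LYP-D3(BJ)/def2-SVP in the gas phase and the energies are given in electronic energy, unless something else is named; a barrier is counted from the complex of the two partners. Also, bond orders are Wiberg bond orders in the IAO basis.

Start close to the reactant end and look at the two gaps between the azide ends and the alkene carbons. 4% into the stretch of the path in which the bonds change, the electronic energy at B3LYP-D3(BJ)/def2-SVP in the gas phase stands at 9.1 kcal/mol above the complex of the two partners; N3-C4 is 2.58 Å long (bond order 0.05), N6-C7 is 2.51 Å long (0.07).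

The next thing to look for is the summit itself, and the same two gaps there. In the calculation, the transition state lies at 44% of the stretch of the path in which the bonds change. At that place the five reacting atoms N3, N5, N6, C7 and C4 make up a ring, and the amide carbonyl group is s-cis to the reacting C4-C7 double bond. 44% into the stretch of the path in which the bonds change, the electronic energy at B3LYP-D3(BJ)/def2-SVP in the gas phase stands at 18.9 kcal/mol above the complex of the two partners; N3-C4 is 2.21 Å long (bond order 0.29), N6-C7 is 2.01 Å long (0.44). As for how this placing is to be read, judged by how far the bond changes have come, the transition state is early.

Now step across the summit and check the two contacts on the product side. 51% into the stretch of the path in which the bonds change, the electronic energy at B3LYP-D3(BJ)/def2-SVP in the gas phase stands at 18.4 kcal/mol above the complex of the two partners; N3-C4 is 2.15 Å long (bond order 0.36), N6-C7 is 1.93 Å long (0.54).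

How do the two new bonds progress along the stretch? For one of them, N6-C7 reaches half of its change at 48% of the stretch of the path in which the bonds change. For the other, N3-C4 reaches half of its change at 61% of that stretch. On the question of stages, the path has a single stage.

What remains is the height of the hill. The path's own summit corresponds to an 18.9 kcal/mol barrier in electronic energy above the complex of the two partners at B3LYP-D3(BJ)/def2-SVP in the gas phase. A second energy evaluation on the same geometries yields a 23.4 kcal/mol barrier in electronic energy above the complex of the two partners at ωB97M-V/def2-TZVP//B3LYP-D3(BJ)/def2-SVP in the gas phase.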